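`C[N+:6](=[CH2:1])[N-:8]C(=O)C(F)(F)F.N#CC[C:9]#[CH:7]>>C[N:6]1[CH2:1][C:9](CC#N)=[CH:7][N:8]1C(=O)C(F)(F)F`

`C[N+:6](=[CH2:1])[N-:8]C(=O)C(F)(F)F.Brc1ccc([C:9]#[CH:7])cc1>>C[N:6]1[CH2:1][C:9](c2ccc(Br)cc2)=[CH:7][N:8]1C(=O)C(F)(F)F`

The two reactions shown share their class: either one, taken from left to right as drawn, is a 1,3-dipolar cycloaddition of an azomethine imine to an alkyne.

Same in both members: the azomethine imine on the left-hand side. Its N6 carries a methyl group and a formal plus charge and is double-bonded to the methylene carbon C1; its N8 carries a formal minus charge and a trifluoroacetyl group. The other molecule on the left-hand side is a terminal alkyne with the triple bond C9-C7 and a hydrogen on C7. The right-hand side of each member is one neutral molecule with a five-membered ring. Its ring atoms in order are N6, C1, C9, C7 and N8, with N8 bonded back to N6.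

Two bonds are new on the right-hand side: C1-C9 and N8-C7. C1-N6 drops to a single bond and C9-C7 drops to a double bond, and the formal charges on N6 and N8 are gone.

The one change from member to member is the group on C9. In the cyanomethyl member, the methylene carbon of that group is bonded to C9, and the cyano group hangs on that methylene carbon. In the 4-bromophenyl member, a ring carbon of the group is bonded to C9, and the bromine stands para to that carbon. Either way the group sits directly on C9, an atom whose bonds change: an alkyne carbon on the left-hand side, and on the right-hand side the ring carbon bonded to C1 and double-bonded to C7.

Only the level changes; the reaction energies stay electronic and in the gas phase; either member's reaction energy is a difference between the separate, relaxed molecules of the two sides: right-hand side less left-hand side; lower means more negative or less positive, and a lower member is named only where the two differ by more than 1.0 kcal/mol; the same structures, those optimised at B3LYP-D3(BJ)/def2-SVP, are used at both levels.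

The cyanomethyl member has a reaction energy of -62.9 kcal/mol at B3LYP-D3(BJ)/def2-SVP, the 4-bromophenyl member one of -61.7 kcal/mol, so that the cyanomethyl member lies 1.2 kcal/mol lower.

At ωB97M-V/def2-TZVP the reaction energy of the cyanomethyl member is -60.2 kcal/mol and that of the 4-bromophenyl member -58.5 kcal/mol: the cyanomethyl member is lower in reaction energy by 1.7 kcal/mol.

On paper, the 4-bromophenyl member's reaction forwards and the cyanomethyl member's backwards add up to an exchange, whose energy is the 4-bromophenyl member's reaction energy less the cyanomethyl member's.

The step from B3LYP-D3(BJ)/def2-SVP to ωB97M-V/def2-TZVP changes the reaction energy of the cyanomethyl member by +2.7 kcal/mol and that of the 4-bromophenyl member by +3.2 kcal/mol; the difference was +1.2 kcal/mol and becomes +1.7 kcal/mol: a change of 0.5 kcal/mol.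

For 263 counted pairs from 257 reactions of the class, 0.5 kcal/mol is the median size of a difference's change, 1.8 kcal/mol that of a reaction energy's shift; in eight pairs out of ten the change is 0.9 kcal/mol or less; 197 pairs can be ranked at B3LYP-D3(BJ)/def2-SVP, and at ωB97M-V/def2-TZVP the ranking is unchanged in 190, reversed in none and lost, as too close, in 7; the pairs counted for the class include this pair.

Given a further pair from this class, no correction is applied: the difference at B3LYP-D3(BJ)/def2-SVP is taken over at ωB97M-V/def2-TZVP, and eight times out of ten that misses by 0.9 kcal/mol or less; the lower member stays the lower in 190 of 197 pairs that can be ranked; single reaction energies are shifted at least twice as much, 1.8 kcal/mol against 0.5 kcal/mol in the median; whether either level is right in itself, these counts do not say.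

Held against that rule, this pair's difference changes by 0.5 kcal/mol, within the rule's 0.9 kcal/mol; the ranking is the same both times: the cyanomethyl member lies lower at B3LYP-D3(BJ)/def2-SVP and at ωB97M-V/def2-TZVP.

How often such an estimate holds was counted on some computed cases of the class; for further cases it may hold less often.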